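Begin with what the drawing can vouch for: `CC(C)/[CH:5]=[S+:4]/[O-:8].CCO[C:2]#[CH:1]>>CCO[C:2]1=[CH:1][C@H:5](C(C)C)[S:4][O:8]1`. On the sulfine, C5 carries one hydrogen and an isopropyl group and is double-bonded to S4, and S4 is bonded to O8. S4 bears the formal positive charge and O8 the formal negative one. On the alkyne, C1 is the terminal carbon with its hydrogen, and C2 carries the ethoxy group through its oxygen. The product side says what must change. C5-C1 forms and O8-C2 forms. C5-S4 drops to a single bond, and C1-C2, triple in the alkyne, is double in the product. The product is a five-membered ring of C1, C2, O8, S4 and C5, with the isopropyl group on C5 and the ethoxy group on C2.

The step drawn here, read from left to right, is a 1,3-dipolar cycloaddition of a sulfine (a thiocarbonyl oxide) to an alkyne. This sulfine has two forms, and this step starts from the one with the larger group on carbon across from the oxygen; its barrier and reaction energy count from that form alone.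

What has to be known before any barrier for this step can be trusted? To begin with, the level at which the structures were found. The saddle point and the minima on both sides were optimised at B3LYP-D3(BJ)/def2-SVP in gas phase, and at the saddle point the reacting atoms form a ring of five atoms. Every other level here is a single point on those structures. How high is the barrier, and how far does that number differ from level to level?

Unless the sentence names something else, read every energy as electronic energy at B3LYP-D3(BJ)/def2-SVP in the gas phase and every barrier as measured from the separated molecules. On its own structures the step has a barrier of 6.3 kcal/mol in electronic energy above the separated molecules at B3LYP-D3(BJ)/def2-SVP in the gas phase. What stands there once the dispersion term is gone? The same structures carry a barrier of 14.2 kcal/mol in electronic energy above the separated molecules at B3LYP/def2-SVP//B3LYP-D3(BJ)/def2-SVP in the gas phase. And with another functional and another basis set? A further single point brings a barrier of 12.1 kcal/mol in electronic energy above the separated molecules at M06-2X/6-311+G(d,p)//B3LYP-D3(BJ)/def2-SVP in the gas phase. The last single point comes to a barrier of 18.1 kcal/mol in electronic energy above the separated molecules at ωB97M-V/def2-TZVP//B3LYP-D3(BJ)/def2-SVP in the gas phase.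

Does the reaction energy depend on the level as well? For the level of the geometry, the calculation has a -75.7 kcal/mol reaction energy in electronic energy between the separate, relaxed molecules of the two sides at B3LYP-D3(BJ)/def2-SVP in the gas phase. Next stands a -68.1 kcal/mol reaction energy in electronic energy between the separate, relaxed molecules of the two sides at B3LYP/def2-SVP//B3LYP-D3(BJ)/def2-SVP in the gas phase. Then comes a -73.0 kcal/mol reaction energy in electronic energy between the separate, relaxed molecules of the two sides at M06-2X/6-311+G(d,p)//B3LYP-D3(BJ)/def2-SVP in the gas phase. The last entry is a -63.9 kcal/mol reaction energy in electronic energy between the separate, relaxed molecules of the two sides at ωB97M-V/def2-TZVP//B3LYP-D3(BJ)/def2-SVP in the gas phase.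

How large is each gap to the barrier at the level of the geometry, taken one at a time? The dispersion term has a share of its own: at B3LYP-D3(BJ)/def2-SVP, in electronic energy, the D3(BJ) dispersion term lowers the barrier, counted from the separated molecules, by 7.9 kcal/mol. Turning to the next level, in electronic energy in the gas phase, the change from B3LYP-D3(BJ)/def2-SVP to M06-2X/6-311+G(d,p)//B3LYP-D3(BJ)/def2-SVP raises the barrier, counted from the separated molecules, by 5.8 kcal/mol. For the last level, in electronic energy in the gas phase, the change from B3LYP-D3(BJ)/def2-SVP to ωB97M-V/def2-TZVP//B3LYP-D3(BJ)/def2-SVP raises the barrier, counted from the separated molecules, by 11.8 kcal/mol.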